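In `O=c1o[cH:8][cH:5][cH:7][cH:4]1`, C8 carries the ring oxygen and C4 stands next to the ring's carbonyl carbon, and each of these two atoms bears one hydrogen. In `C[C:1](c1ccc(F)cc1)=[CH2:2]`, C1 bears a methyl group and a para-fluorophenyl group, whereas C2 is a methylene end. The two reactants give `C[C@@:1]1(c2ccc(F)cc2)[C@H:8]2OC(=O)[C@H:4]([CH:7]=[CH:5]2)[CH2:2]1`. As drawn, from left to right, this step is a Diels-Alder reaction of a 2-pyrone with an alkene. The pyrone is a six-membered ring of five carbons and one oxygen, with a carbonyl oxygen outside the ring. Written with localised bonds, it has double bonds at C5-C8 and C4-C7 and a single bond at C7-C5. The second reactant is an alkene with its double bond at C2-C1. On the product side, C4-C2 forms at the methylene end and C8-C1 forms at the carbon bearing the methyl and aryl groups. C5-C8 drops to a single bond, C4-C7 drops to a single bond and C2-C1 drops to a single bond, while C7-C5 rises to a double bond. The product holds every atom of both reactants. It is bicyclic, with C8 and C4 as bridgeheads joined by three bridges of two atoms each: C1 and C2; C5 and C7; the ring oxygen and the carbonyl carbon. C1 now carries four different groups: methyl, para-fluorophenyl, C2 and C8. C2 is a methylene group linking C1 to C4. C1, C4 and C8 are drawn as stereocentres with defined configuration. The comparison is of electronic energies in the gas phase; one set of geometries, optimised at B3LYP-D3(BJ)/def2-SVP, serves both levels; a reaction energy is the difference between the separate, relaxed molecules of the two sides. This step's reaction energy is -9.4 kcal/mol at B3LYP/def2-SVP and -20.6 kcal/mol at B3LYP-D3(BJ)/def2-SVP; that is a shift of -11.2 kcal/mol. In this class, with 317 steps counted, the median shift is -10.4 kcal/mol, with eight of ten between -12.2 kcal/mol and -8.8 kcal/mol; among those counted, this step lies inside that span. On a further step of the class, its reaction energy at B3LYP/def2-SVP less 10.4 kcal/mol stands for the one at B3LYP-D3(BJ)/def2-SVP, usually to within 1.8 kcal/mol (how far that span reaches from its median); what the margin covers is the shift's spread among the counted steps, not the error of either level. On this step: -9.4 kcal/mol less 10.4 kcal/mol gives -19.8 kcal/mol, against -20.6 kcal/mol at B3LYP-D3(BJ)/def2-SVP; the difference, 0.8 kcal/mol, is inside the margin.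

How often such an estimate holds was counted on some computed cases of the class; for further cases it may hold less often.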